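A: Start from the drawings. In `N[O:7][C:6](=[O:4])[CH:5]=[CH2:3]` the aminooxy oxygen O7 sits on the carbonyl carbon C6, C6 carries O4, and C5 links C6 to the methylene end C3.
B: And the step itself?
A: `N[O:7][C:6](=[O:4])[CH:5]=[CH2:3]>>N[O:7][CH2:3][CH:5]=[C:6]=[O:4]`. C3-O7 forms and C6-O7 breaks. The reacting atoms form a ring of four atoms at the transition state, and the ester becomes a ketene.
B: What is changed in the second reaction?
A: Only the group on C5. It is hydrogen in one member and hydroxy in `N[O:7][C:6](=[O:4])[C:5](O)=[CH2:3]`. C5 itself takes no new bond to O7 and gives none up, but it stands next to both C3 and C6.
B: What would one say from the structures alone?
A: The forecaster pictured the three carbons as an allyl-like fragment whose charge would sit on the two end carbons. It reasoned that a group on the middle carbon would give the transition state only an inductive pull, which should be unhelpful. The forecaster mistakenly thought that the hydroxy reactant would be stabilised by donation through the double bond into the carbonyl group, and that this conjugation would be disturbed on the way up; in fact a hydroxy group on C5 donates towards C3, not into the carbonyl group. The forecaster expected the hydrogen member to have the lower barrier, with a gap of its own estimate to the other.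
B: Conventions, please.
A: Throughout, energies are given in electronic energy at ωB97M-V/def2-TZVP//B3LYP-D3(BJ)/def2-SVP in the gas phase, unless something else is named, and a barrier is counted from the minimum at the reactant end of the path. On the ordering of the two: the blind forecast that the hydrogen member would have the lower barrier holds: the barrier in electronic energy above the minimum at the reactant end of the path at ωB97M-V/def2-TZVP//B3LYP-D3(BJ)/def2-SVP in the gas phase for the hydrogen member, 61.9 kcal/mol, is lower than that for the hydroxy member, 75.1 kcal/mol.
B: And the size of the difference?
A: The blind forecast of 2.5 kcal/mol for the gap by which the hydrogen member would lie below the other, both barriers taken in electronic energy above the minimum at the reactant end of the path at ωB97M-V/def2-TZVP//B3LYP-D3(BJ)/def2-SVP in the gas phase, came out 10.7 kcal/mol too small. In the calculation, the barrier in electronic energy above the minimum at the reactant end of the path at ωB97M-V/def2-TZVP//B3LYP-D3(BJ)/def2-SVP in the gas phase of the hydroxy member lies 13.2 kcal/mol above that of the hydrogen member.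
B: Where do the two steps end?
A: At the product side, the reaction energy in electronic energy between the minima at the two ends of the path at ωB97M-V/def2-TZVP//B3LYP-D3(BJ)/def2-SVP in the gas phase for the hydroxy member, 39.6 kcal/mol, is higher than that for the hydrogen member, 20.5 kcal/mol.
B: Now the transition states. What do the terms mean here?
A: For what comes next, by bond order is meant the Wiberg bond order in the IAO basis, by charge the IAO charge, at B3LYP-D3(BJ)/def2-SVP. As to position on the path, the transition state is central in both members.
B: Do the two bonds to O7 tell the members apart?
A: Computed side by side, the two members are about the same in the mean share of their change in bond order that the two forming and breaking bonds have made, the charge on O7 and the synchronicity, all at the transition state.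
B: Then the end carbons. What sits on C3?
A: The optimised saddle points show C3 with a charge of -0.04 e at the transition state of the hydrogen member and C3 with a charge of -0.06 e at the transition state of the hydroxy member.
B: And the carbon that O7 leaves?
A: There the charge on C6 at the transition state of the hydroxy member, 0.38 e, is more negative than that at the transition state of the hydrogen member, 0.44 e.
B: Does the charge on C6 go along with the barrier here?
A: In this pair the lower barrier in electronic energy above the minimum at the reactant end of the path at ωB97M-V/def2-TZVP//B3LYP-D3(BJ)/def2-SVP in the gas phase goes with the more positive charge on C6 at the transition state.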